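We start with what the drawing shows: `CO[C:5](=O)[C@:8]1(C)[CH:1]=[CH:7][C:6](OC)=[CH:9]1>>CO[C:5](=O)[C@@H:9]1[C:8](C)=[CH:1][CH:7]=[C:6]1OC`. On the left, C8 carries a methyl group and the ester group, whose carbonyl carbon is C5. Its ring neighbour C9 carries a hydrogen, and C6, next to C9, carries the methoxy group. The ring has five carbons on both sides. On the right, C9 carries the hydrogen and the ester group, and C8 keeps its methyl group. We see C5-C8 break and C5-C9 form. C8-C1 and C6-C7 rise to double bonds, and C9-C6 and C7-C1 drop to single bonds.

The step drawn here, read from left to right, is a [1,5]-sigmatropic shift of an acyl group around a cyclopentadiene ring.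

How high should this climb be? The forecaster reasoned that the ring's diene would act as a nucleophile toward C5. It reasoned that the bond to C8 would loosen meanwhile and that the saddle point would carry partial charge separation. The methoxy group on C6 should enrich C9, and this donation should ease the climb. The forecaster expected a barrier below that of a plain alkyl or hydrogen migration.

And which side should we favour? The forecaster argued that the reactant would pay for a quaternary center with two substituents. It reasoned that a methyl group on a double-bonded ring carbon would stabilize the diene by substitution. The product should be the more stable side by that count, and the step should run downhill.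

Before we write any energy on the board, we fix our convention: the level is ωB97M-V/def2-TZVP//B3LYP-D3(BJ)/def2-SVP in the gas phase and the energies are given in electronic energy, unless something else is named; a barrier is counted from the reactant at its lowest located minimum. For our saddle point, the calculation gives a barrier of 34.2 kcal/mol in electronic energy above the reactant at its lowest located minimum at ωB97M-V/def2-TZVP//B3LYP-D3(BJ)/def2-SVP in the gas phase. The blind forecast of 27.0 kcal/mol for the barrier in electronic energy above the reactant at its lowest located minimum at ωB97M-V/def2-TZVP//B3LYP-D3(BJ)/def2-SVP in the gas phase came out 7.2 kcal/mol too low.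

Now we walk through the kinds of energy. With zero-point energy included, we have a barrier of 32.8 kcal/mol in electronic energy with zero-point energy above the reactant at its lowest located minimum at ωB97M-V/def2-TZVP//B3LYP-D3(BJ)/def2-SVP in the gas phase. Enthalpy gives us a barrier of 32.6 kcal/mol in enthalpy above the reactant at its lowest located minimum at ωB97M-V/def2-TZVP//B3LYP-D3(BJ)/def2-SVP in the gas phase. The harmonic treatment then yields a barrier of 33.5 kcal/mol in free energy (harmonic, 1 atm) above the reactant at its lowest located minimum at ωB97M-V/def2-TZVP//B3LYP-D3(BJ)/def2-SVP in the gas phase. Treating the low modes after Grimme, we get a barrier of 33.0 kcal/mol in free energy (low modes after Grimme, 1 atm) above the reactant at its lowest located minimum at ωB97M-V/def2-TZVP//B3LYP-D3(BJ)/def2-SVP in the gas phase.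

The standard state of a free energy is the reference pressure or concentration at which every species is taken to stand, and for a dissolved species that is a fixed concentration. On the concentration scale, the harmonic route comes to a barrier of 33.5 kcal/mol in free energy (harmonic, 1 M) above the reactant at its lowest located minimum at ωB97M-V/def2-TZVP//B3LYP-D3(BJ)/def2-SVP in the gas phase. The Grimme route there comes to a barrier of 33.0 kcal/mol in free energy (low modes after Grimme, 1 M) above the reactant at its lowest located minimum at ωB97M-V/def2-TZVP//B3LYP-D3(BJ)/def2-SVP in the gas phase.

Next we keep the structures and change the method. On the geometries optimised at B3LYP-D3(BJ)/def2-SVP, the saddle point's and those of the minima on both sides, the barrier in electronic energy above the reactant at its lowest located minimum in the gas phase comes to 30.8 kcal/mol at B3LYP-D3(BJ)/def2-SVP, 33.2 kcal/mol at ωB97X-D/6-311+G(d,p), 32.0 kcal/mol at ωB97X-D/def2-SVP and 34.2 kcal/mol at ωB97M-V/def2-TZVP. Taken one at a time, going from B3LYP-D3(BJ)/def2-SVP to ωB97X-D/def2-SVP//B3LYP-D3(BJ)/def2-SVP, in electronic energy in the gas phase, raises the barrier, counted from the reactant at its lowest located minimum, by 1.2 kcal/mol. In the same way, going from B3LYP-D3(BJ)/def2-SVP to ωB97X-D/6-311+G(d,p)//B3LYP-D3(BJ)/def2-SVP, in electronic energy in the gas phase, raises the barrier, counted from the reactant at its lowest located minimum, by 2.4 kcal/mol.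

Now, where does the step lead? The path has a reaction energy in electronic energy between the minima at the two ends of the path at ωB97M-V/def2-TZVP//B3LYP-D3(BJ)/def2-SVP in the gas phase that comes to -5.3 kcal/mol. The geometry's own method has a reaction energy in electronic energy between the minima at the two ends of the path at B3LYP-D3(BJ)/def2-SVP in the gas phase that comes to -6.6 kcal/mol. The step also has a reaction energy in electronic energy between the separate, relaxed molecules of the two sides at ωB97M-V/def2-TZVP//B3LYP-D3(BJ)/def2-SVP in the gas phase that comes to -1.7 kcal/mol. The blind forecast of -4.0 kcal/mol for the reaction energy in electronic energy between the separate, relaxed molecules of the two sides at ωB97M-V/def2-TZVP//B3LYP-D3(BJ)/def2-SVP in the gas phase came out 2.3 kcal/mol too low.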